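The cyclobutyl member: `C[N:4]([CH2:7][CH:1]=[CH2:9])[C:6](C1CCC1)=[CH2:8]>>C/[N:4]=[C:6](/C1CCC1)[CH2:8][CH2:9][CH:1]=[CH2:7]`. The 2-pyridyl member: `C[N:4]([CH2:7][CH:1]=[CH2:9])[C:6](c1ccccn1)=[CH2:8]>>C/[N:4]=[C:6](/c1ccccn1)[CH2:8][CH2:9][CH:1]=[CH2:7]`. One class holds both reactions shown: taken from left to right as drawn, either one is a Claisen-type [3,3]-sigmatropic rearrangement of an allyl vinyl or allyl aryl ether, sulfide or amine.

The single change between the two structures is the group on C6: a cyclobutyl ring in the cyclobutyl member, a 2-pyridyl ring in the 2-pyridyl member. On the left-hand side of each reaction stands a tertiary amine. Its nitrogen, N4, carries a methyl group, an allyl group attached through C7, with a double bond between C1 and C9, and a vinyl unit attached through C6, with a double bond between C6 and C8. On the right-hand side stands an imine: N4 is doubly bonded to C6, and C6 carries a four-carbon chain, C8, C9, C1, C7, that ends in a double bond between C1 and C7. In both reactions the right-hand side has a new single bond, C8-C9, and the bond N4-C7 is gone. C6-N4 rises to a double bond, and so does C7-C1. C8-C6 drops to a single bond, and so does C1-C9. The changed group sits directly on C6, an atom whose bonds change, on both sides of each reaction. In the 2-pyridyl member the ring nitrogen stands two bonds from C6.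

The reaction energies compared are electronic ones, from the single level B3LYP-D3(BJ)/def2-SVP; two reaction energies within 1.0 kcal/mol of each other are too close to call; otherwise the more negative one is named as the lower; reactants and products keep their gas-phase structures, and the solvent model is applied to these in a single-point calculation; for both members the reaction energy is taken between the reactant and the product, each at its lowest located minimum, right-hand side less left-hand side. In the gas phase the reaction energy of the cyclobutyl member is -6.2 kcal/mol and that of the 2-pyridyl member -9.7 kcal/mol: a difference of 3.5 kcal/mol, and the 2-pyridyl member lies lower. For the reaction energy in a conductor-like polarizable continuum model of acetonitrile the calculation returns -7.2 kcal/mol for the cyclobutyl member and -9.0 kcal/mol for the 2-pyridyl member; the two differ by 1.8 kcal/mol, with the 2-pyridyl member the lower. The 2-pyridyl member's reaction energy less the cyclobutyl member's equals the energy of an exchange on paper, in which the 2-pyridyl member's reaction runs forwards and the cyclobutyl member's backwards. The shifts from the gas phase to the conductor-like model of acetonitrile are -1.0 kcal/mol (the cyclobutyl member) and +0.7 kcal/mol (the 2-pyridyl member); the difference reads -3.5 kcal/mol in the gas phase and -1.8 kcal/mol in the conductor-like model of acetonitrile and so changes by 1.7 kcal/mol. The count for this class covers 1,477 pairs built from 1,515 reactions: a reaction energy shifts by 1.1 kcal/mol in the median, a difference by 0.5 kcal/mol (sizes only); eight in ten differences change by 1.1 kcal/mol at most; a lower member can be named in the gas phase in 1,083 pairs: in the conductor-like model of acetonitrile the same member is lower in 952, the other in none, and the call is too close in 131; this pair was itself counted. Looking ahead to the next pair of this class, the difference in the gas phase serves as the estimate in the conductor-like model of acetonitrile, to within 1.1 kcal/mol eight times out of ten; the ranking is kept in 952 of 1,083 ranked pairs; the 0.5 kcal/mol of a difference compares with 1.1 kcal/mol for a reaction energy on its own: at least double; whether the continuum model is right in itself, these counts do not say. In this pair the difference changes by 1.7 kcal/mol, outside the rule's 1.1 kcal/mol; the ranking is the same both times: the 2-pyridyl member lies lower in the gas phase and in the conductor-like model of acetonitrile.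

How often such an estimate holds was counted on some computed cases of the class; for further cases it may hold less often.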